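`[OH:10][CH:4]([NH2:2])[CH3:9].N[C:3](=[O:5])[CH3:8]`

On seeing the two structures, the forecaster pictured a cyclic fragmentation in which both molecules would cooperate. The forecaster reasoned that the hydroxyl hydrogen H10 would pass to the carbonyl oxygen O5 of the other molecule. It reasoned that the carbonyl group growing at C4 would push the methyl carbon C9 off C4. The departing methyl group was expected to collect H8 from C8 and leave as methane. To the forecaster the cleavage of the carbon-carbon single bond with a methyl leaving group was the decisive cost. It argued that this bond should be strong and nonpolar, and that the carbanion-like character on C9 should be poorly stabilised. The forecaster thought that a proton relay between oxygen atoms would be cheap, while it judged that the hydrogen transfer from carbon to carbon would add further cost. It also expected the products to offer no strong pull, since the enol form of the amide should lie above the amide itself. The forecaster concluded that the barrier would be very high. For the geometry, the forecaster pictured C4-C9 stretched past its normal length, with C9 expected to sit roughly midway between C4 and the arriving hydrogen. The C8-H8 bond should be elongated yet still unbroken, with H8 expected to be shared between the two carbon atoms. The forecaster inferred that such balanced sharing would make the transition state central.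

The drawn structures fix the bookkeeping. In the naming used from here on, partner A is `[CH3:8][C:3](N)=[O:5]`, which bears C3, O5, C8 and H8, and partner B is `[CH3:9][CH:4]([NH2:2])[OH:10]`, which bears N2, C4, C9, O10 and H10. The whole change reads `[OH:10][CH:4]([NH2:2])[CH3:9].N[C:3](=[O:5])[CH3:8]>>[O:10]=[CH:4][NH2:2].N[C:3]([OH:5])=[CH2:8].[CH4:9]`. Two bonds form, H8-C9 and H10-O5. Three bonds break: C8-H8, O10-H10 and C4-C9. The products are `[NH2:2][CH:4]=[O:10]`, `C=C(N)O` and `C`. At the transition state eight of the nine named atoms form a ring, and the bond C4-N2, which is drawn single on both sides but changes in computed bond order, lies outside it.

The question of geometry begins at the carbon-carbon bond. The optimised structures have C4-C9 at 1.53 Å at the reactant end of the path and C4-C9 at 2.42 Å at the transition state. For this distance, the forecast of 2.30 Å for C4-C9 came out 0.12 Å too short, which counts as a hit. The hydrogen that travels between the carbon atoms comes next: the calculation finds C8-H8 at 1.10 Å at the reactant end of the path and C8-H8 at 1.34 Å at the transition state. The forecast of 1.45 Å for C8-H8 came out 0.11 Å too long, which counts as a hit. On the other side of H8 the saddle point shows H8-C9 at 1.54 Å. This puts C9 nearer to H8 than to C4, whereas the forecaster had pictured it roughly midway. The proton relay between the oxygen atoms has O10-H10 at 1.08 Å and H10-O5 at 1.38 Å. The saddle point carries a single imaginary frequency of 1314i cm-1; in that motion C8-H8 makes up 46% of the stretching of the several forming and breaking bonds in the imaginary mode, and H8-C9 makes up 45% of the stretching of the several forming and breaking bonds in the imaginary mode.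

How far has each bond come? As a convention, the charges are IAO charges and the bond orders are of Wiberg's kind, in the IAO basis, at B3LYP-D3(BJ)/def2-SVP. For the carbon-carbon cleavage, C4-C9 stands at 75% of its change in bond order at the transition state. For the hydrogen between the carbon atoms, C8-H8 stands at 43% of its change in bond order, and H8-C9 stands at 39% of its change in bond order. In the oxygen relay, O10-H10 stands at 31% of its change in bond order, and H10-O5 stands at 30% of its change in bond order. Over the whole set, the several forming and breaking bonds have made 44% of their change in bond order on average. As to the place of the saddle point on the path, the blind forecast that the transition state would be central holds: this is a central transition state.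

The methyl carbon bears a charge of -0.40 e on C9 at the reactant end of the path and a charge of -0.66 e on C9 at the transition state. Between the two molecules, partner B has given up 0.11 e of charge at the transition state.

The remaining question is the height of the climb. For the energies, barriers are counted from the complex of the two partners; unless something else is named they are given in electronic energy, in the gas phase, at ωB97M-V/def2-TZVP//B3LYP-D3(BJ)/def2-SVP. The computed change from one end of the path to the other is a reaction energy in electronic energy between the minima at the two ends of the path at ωB97M-V/def2-TZVP//B3LYP-D3(BJ)/def2-SVP in the gas phase that comes to 15.9 kcal/mol. The geometry level itself yields a 67.7 kcal/mol barrier in electronic energy above the complex of the two partners at B3LYP-D3(BJ)/def2-SVP in the gas phase. A second functional returns a 75.7 kcal/mol barrier in electronic energy above the complex of the two partners at M06-2X/def2-TZVP//B3LYP-D3(BJ)/def2-SVP in the gas phase. The reference level has a 77.0 kcal/mol barrier in electronic energy above the complex of the two partners at ωB97M-V/def2-TZVP//B3LYP-D3(BJ)/def2-SVP in the gas phase. The blind forecast of 62.0 kcal/mol for the barrier in electronic energy above the complex of the two partners at ωB97M-V/def2-TZVP//B3LYP-D3(BJ)/def2-SVP in the gas phase came out 15.0 kcal/mol too low.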